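How far does the barrier of this step differ from one level of theory to another?

Good question, and we can start with what the drawing shows: `CN(C)C(=O)[CH:2]=[N+:9]=[N-:6].C1CC1[C:8]#[CH:3]>>CN(C)C(=O)[C@H:2]1[N:9]=[N:6][C:8](C2CC2)=[CH:3]1`. C2 carries a hydrogen and the carbonyl of the dimethylamide group, and it is double-bonded to N9, which bears the formal plus charge. N6, at the end of that chain, bears the formal minus charge. In the other molecule, C3 is the alkyne carbon with a hydrogen, and C8 is the alkyne carbon with the cyclopropyl ring on it. Reading across to the product, C2-C3 and N6-C8 are the two new bonds, C2-N9 drops to a single bond, and C3-C8 stands as a double bond.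

As drawn, from left to right, this step is a 1,3-dipolar cycloaddition of a diazo compound to an alkyne.

At the saddle point the reacting atoms form a ring of five atoms, with the carbonyl group on C2 s-trans. That saddle point and the minima on both sides were optimised at B3LYP-D3(BJ)/def2-SVP, and every other level here is a single point on those geometries. Two questions stand open. What does going to each other level do to the barrier? And how high is the barrier at each level?

The setting, unless another is named: electronic energy, B3LYP-D3(BJ)/def2-SVP, the gas phase, with a barrier measured from the separated molecules. Take the levels one functional at a time and, within each, one basis set after the other. Begin with the first single point: in electronic energy in the gas phase, the change from B3LYP-D3(BJ)/def2-SVP to M06-2X/6-311+G(d,p)//B3LYP-D3(BJ)/def2-SVP raises the barrier, counted from the separated molecules, by 4.3 kcal/mol. The second single point keeps that functional and has the other basis set: in electronic energy in the gas phase, the change from B3LYP-D3(BJ)/def2-SVP to M06-2X/def2-TZVP//B3LYP-D3(BJ)/def2-SVP raises the barrier, counted from the separated molecules, by 6.3 kcal/mol. Now the other functional, with the basis sets in the same order: in electronic energy in the gas phase, the change from B3LYP-D3(BJ)/def2-SVP to ωB97X-D/6-311+G(d,p)//B3LYP-D3(BJ)/def2-SVP raises the barrier, counted from the separated molecules, by 4.7 kcal/mol. And with its second basis set, in electronic energy in the gas phase, the change from B3LYP-D3(BJ)/def2-SVP to ωB97X-D/def2-TZVP//B3LYP-D3(BJ)/def2-SVP raises the barrier, counted from the separated molecules, by 6.5 kcal/mol.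

With those shifts in hand, how high is each barrier? One set of structures, the saddle point and the minima on both sides as optimised at B3LYP-D3(BJ)/def2-SVP, gives a barrier in electronic energy above the separated molecules in the gas phase of 16.1 kcal/mol at B3LYP-D3(BJ)/def2-SVP, 20.4 kcal/mol at M06-2X/6-311+G(d,p), 22.4 kcal/mol at M06-2X/def2-TZVP, 20.8 kcal/mol at ωB97X-D/6-311+G(d,p) and 22.6 kcal/mol at ωB97X-D/def2-TZVP.

Now the two sides of the step, taken in the same order of levels. The calculation returns a reaction energy that comes to -49.3 kcal/mol in electronic energy between the separate, relaxed molecules of the two sides at B3LYP-D3(BJ)/def2-SVP in the gas phase. The first two single points bring a reaction energy that comes to -47.7 kcal/mol in electronic energy between the separate, relaxed molecules of the two sides at M06-2X/6-311+G(d,p)//B3LYP-D3(BJ)/def2-SVP in the gas phase and a reaction energy that comes to -45.3 kcal/mol in electronic energy between the separate, relaxed molecules of the two sides at M06-2X/def2-TZVP//B3LYP-D3(BJ)/def2-SVP in the gas phase. The remaining two bring a reaction energy that comes to -51.0 kcal/mol in electronic energy between the separate, relaxed molecules of the two sides at ωB97X-D/6-311+G(d,p)//B3LYP-D3(BJ)/def2-SVP in the gas phase and a reaction energy that comes to -49.1 kcal/mol in electronic energy between the separate, relaxed molecules of the two sides at ωB97X-D/def2-TZVP//B3LYP-D3(BJ)/def2-SVP in the gas phase.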